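The task is to follow the reaction `[F:1][C:2][F:8].CC(C)(c1ccco1)[C:7]#[CH:9]>>CC(C)(c1ccco1)[C:7]1=[CH:9][C@@:2]1([F:1])[F:8]` along its path from the two partners to the product, and to state how high the barrier is and where the transition state lies.

The left-hand partner `[F:1][C:2][F:8]` is a carbene: its carbon, C2, bears the two fluorine atoms F1 and F8 and carries no hydrogen. The right-hand partner `[CH:9]#[C:7]C(C)(C)c1ccco1` is a terminal alkyne. C9 is its end carbon and bears the one alkyne hydrogen. C7 is the inner alkyne carbon, and next to C7 stands a quaternary carbon with two methyl groups and a furan ring. The product `CC(C)([C:7]1=[CH:9][C:2]1([F:1])[F:8])c1ccco1` holds a three-membered ring with one double bond in it. C2-C9 and C2-C7 are the two bonds that form, and both of them end on C2. C9-C7 is drawn triple in the alkyne and double in the product. In the drawn product, C9 still bears its hydrogen, C7 still bears the quaternary carbon, and C2 still bears F1 and F8. The furan ring and the two methyl groups stand apart from every drawn change.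

As drawn, from left to right, this step is an addition of a singlet carbene to an alkyne (a cyclopropene forms).

Energies come next. The setting, unless another is named: electronic energy, B3LYP-D3(BJ)/def2-SVP, the gas phase, with a barrier measured from the complex of the two partners. Bond orders enter as well: bond orders are Wiberg bond orders in the IAO basis.

The atoms to watch along the path are C2, C9 and C7. In the calculation, the point at 3% of the stretch of the path in which the bonds change has an electronic energy at B3LYP-D3(BJ)/def2-SVP in the gas phase of 4.0 kcal/mol above the complex of the two partners, with 2.86 Å for C2-C9 (bond order 0.07), 2.58 Å for C2-C7 (0.07).

Where does the transition state lie? The transition state lies at 42% of the stretch of the path in which the bonds change.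

How high is the barrier? The path's own value is a 9.1 kcal/mol barrier at B3LYP-D3(BJ)/def2-SVP in the gas phase, in electronic energy, above the complex of the two partners. Beside it stands a 14.0 kcal/mol barrier at ωB97M-V/def2-TZVP//B3LYP-D3(BJ)/def2-SVP in the gas phase, in electronic energy, above the complex of the two partners.

How far have the forming bonds come at the transition state? At the transition state the two forming bonds stand, on average, at 36% of their change in bond order; under 40% counts as early and over 60% as late, so it is early; the per cent of the stretch measures something else, the place on the way.

The path has a single stage.

C2-C9 and C2-C7 are the bonds to read once more. Now, the point at 97% of the stretch of the path in which the bonds change has an electronic energy at B3LYP-D3(BJ)/def2-SVP in the gas phase of 24.9 kcal/mol below the complex of the two partners, with 1.74 Å for C2-C9 (bond order 0.86), 1.42 Å for C2-C7 (1.05).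

At 97% of that stretch the path is not yet at its end: the energy there lies 29.3 kcal/mol above the minimum at the product end of the path. The step as a whole has a reaction energy of -54.2 kcal/mol at B3LYP-D3(BJ)/def2-SVP in the gas phase, in electronic energy, between the minima at the two ends of the path.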